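Notes on this one, drawing first: `C=C/[CH:6]=[N+:5](/C)[O-:2].CC(=O)N[C:7](C)=[CH2:3]>>C=C[C@H:6]1[N:5](C)[O:2][C@@:7](C)(NC(C)=O)[CH2:3]1`. C6 carries a vinyl group and a hydrogen, and it is doubly bonded to N5. N5 bears a methyl group and O2, with a formal plus on N5 and a formal minus on O2. On the other partner, C3 is a bare methylene end, while C7 carries a methyl group and the acetamide nitrogen. C6-C3 forms, O2-C7 forms, C6-N5 drops to a single bond and C3-C7 drops to a single bond. The ring in the product has five atoms: C6, N5, O2, C7 and C3.

As drawn, from left to right, this step is a 1,3-dipolar cycloaddition of a nitrone to an alkene.

The forecaster reasoned that a quaternary centre at C7 would add resistance, so an unusually low barrier should not be expected. The forecaster thought that a weak contact between the secondary amide and O2 would help keep the barrier in check. Trading two pi bonds for two new single bonds in a five-membered ring should be strongly exothermic. The forecaster reasoned that lost conjugation at the vinyl group and at the amide nitrogen would pay some of that back.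

Now the numbers: unless the sentence names something else, read every energy as electronic energy at ωB97M-V/def2-TZVP on geometries from B3LYP-D3(BJ)/def2-SVP in the gas phase and every barrier as measured from the complex of the two partners. The calculation gives a 26.2 kcal/mol barrier above the complex of the two partners, in electronic energy at ωB97M-V/def2-TZVP//B3LYP-D3(BJ)/def2-SVP in the gas phase. The blind forecast of 17.0 kcal/mol for the barrier in electronic energy above the complex of the two partners at ωB97M-V/def2-TZVP//B3LYP-D3(BJ)/def2-SVP in the gas phase was 9.2 kcal/mol too low.

That same saddle point carries other numbers. Zero-point energy comes first, with a 26.1 kcal/mol barrier above the complex of the two partners, in electronic energy with zero-point energy at ωB97M-V/def2-TZVP//B3LYP-D3(BJ)/def2-SVP in the gas phase. Enthalpy brings a 25.0 kcal/mol barrier above the complex of the two partners, in enthalpy at ωB97M-V/def2-TZVP//B3LYP-D3(BJ)/def2-SVP in the gas phase. Free energy brings a 29.4 kcal/mol barrier above the complex of the two partners, in free energy (harmonic, 1 atm) at ωB97M-V/def2-TZVP//B3LYP-D3(BJ)/def2-SVP in the gas phase. The low modes then give a 28.0 kcal/mol barrier above the complex of the two partners, in free energy (low modes after Grimme, 1 atm) at ωB97M-V/def2-TZVP//B3LYP-D3(BJ)/def2-SVP in the gas phase.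

A standard state is the reference at which a free energy is counted; for dissolved species that reference is a fixed concentration. On that footing the calculation has a 29.4 kcal/mol barrier above the complex of the two partners, in free energy (harmonic, 1 M) at ωB97M-V/def2-TZVP//B3LYP-D3(BJ)/def2-SVP in the gas phase. With the low modes treated as before, the entry is a 28.0 kcal/mol barrier above the complex of the two partners, in free energy (low modes after Grimme, 1 M) at ωB97M-V/def2-TZVP//B3LYP-D3(BJ)/def2-SVP in the gas phase.

Next, keep the geometries and change the method: with the saddle point and the minima on both sides kept as optimised at B3LYP-D3(BJ)/def2-SVP, the barrier in electronic energy above the complex of the two partners in the gas phase comes to 24.8 kcal/mol at B3LYP-D3(BJ)/def2-SVP, 29.0 kcal/mol at B3LYP/6-31G(d), 25.9 kcal/mol at M06-2X/6-311+G(d,p), 28.8 kcal/mol at ωB97X-D/def2-TZVP and 26.2 kcal/mol at ωB97M-V/def2-TZVP. Taking the methods one at a time, set against B3LYP-D3(BJ)/def2-SVP, B3LYP/6-31G(d)//B3LYP-D3(BJ)/def2-SVP raises the barrier, counted from the complex of the two partners, by 4.2 kcal/mol; both barriers are in electronic energy in the gas phase. The next one: set against B3LYP-D3(BJ)/def2-SVP, M06-2X/6-311+G(d,p)//B3LYP-D3(BJ)/def2-SVP raises the barrier, counted from the complex of the two partners, by 1.1 kcal/mol; both barriers are in electronic energy in the gas phase. And the last: set against B3LYP-D3(BJ)/def2-SVP, ωB97X-D/def2-TZVP//B3LYP-D3(BJ)/def2-SVP raises the barrier, counted from the complex of the two partners, by 4.0 kcal/mol; both barriers are in electronic energy in the gas phase.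

Continuum solvent comes last, with two media and two models each. In the first medium, at B3LYP-D3(BJ)/def2-SVP, in electronic energy, a conductor-like polarizable continuum model of acetonitrile in place of the gas phase raises the barrier, counted from the complex of the two partners, by 1.4 kcal/mol. Changing the model, at B3LYP-D3(BJ)/def2-SVP, in electronic energy, the SMD (solvation model based on density) continuum model of acetonitrile in place of the gas phase raises the barrier, counted from the complex of the two partners, by 1.8 kcal/mol. Moving to the second medium, at B3LYP-D3(BJ)/def2-SVP, in electronic energy, a conductor-like polarizable continuum model of toluene in place of the gas phase moves the barrier, counted from the complex of the two partners, by 0.8 kcal/mol: the two values count as about the same. With its other model, at B3LYP-D3(BJ)/def2-SVP, in electronic energy, the SMD (solvation model based on density) continuum model of toluene in place of the gas phase raises the barrier, counted from the complex of the two partners, by 1.6 kcal/mol.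

The step leads to the ring `C=C[C@@H]1C[C@](C)(NC(C)=O)ON1C`. The geometry method finds a reaction energy that comes to -13.1 kcal/mol between the minima at the two ends of the path, in electronic energy at B3LYP-D3(BJ)/def2-SVP in the gas phase. The path closes on a reaction energy that comes to -24.3 kcal/mol between the minima at the two ends of the path, in electronic energy at ωB97M-V/def2-TZVP//B3LYP-D3(BJ)/def2-SVP in the gas phase. The blind forecast of -25.0 kcal/mol for the reaction energy in electronic energy between the minima at the two ends of the path at ωB97M-V/def2-TZVP//B3LYP-D3(BJ)/def2-SVP in the gas phase was 0.7 kcal/mol too low, which counts as a hit.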